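The groups on the reacting atoms can be read straight off the drawing: `[BH3-:1][NH3+:5].FC(F)(F)c1ccc([C:3](C(F)(F)F)=[O:8])cc1>>[BH2:1][NH2:5].FC(F)(F)c1ccc([C@@H:3](C(F)(F)F)[OH:8])cc1`. Start at C3, the carbonyl carbon of the ketone. A trifluoromethyl group sits directly on C3. Its other carbon neighbour belongs to a benzene ring, and that ring bears a second trifluoromethyl group at the position opposite the one joined to C3. O8 is joined to C3 by a double bond and carries nothing else. The second molecule is ammonia borane, with B1 and N5 joined by a single bond. B1 carries three hydrogens, one of them H1, and is drawn with a formal negative charge. N5 also carries three hydrogens, one of them H5, and is drawn with a formal positive charge.

The step drawn here, read from left to right, is a transfer of two hydrogens from an amine borane to a carbonyl group.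

Now follow the two named hydrogens through the drawing. B1-H1 breaks and H1-C3 forms, so the hydrogen from boron ends up on the carbonyl carbon. H5-N5 breaks and H5-O8 forms, so the hydrogen from nitrogen ends up on the carbonyl oxygen. That makes two bonds formed and two broken, all in the same step, and C3-O8 drops to a single bond. The organic product is an alcohol. C3 now bears four different groups: the former H1, the hydroxyl group made of O8 and the former H5, the trifluoromethyl group and the substituted benzene ring. It is a stereocentre, and the product is drawn as one of its two mirror-image forms. The second trifluoromethyl group stays where it was on the ring, and the ring keeps all its connections. The other product keeps B1 and N5 joined, each now with two hydrogens, and it is drawn with formal charges on neither atom. The hydrogens that stay on B1 and N5 are carried through the step unchanged.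

How far a bond has come means the share that it has made of its change in Wiberg bond order between the path's two ends; energies are electronic, at B3LYP-D3(BJ)/def2-SVP, in the gas phase, counted from the complex of the two partners. This step's barrier is 6.5 kcal/mol and its reaction energy -21.8 kcal/mol. The saddle point has H5-O8 at 1.46 Å (bond order 0.23), H1-C3 at 1.43 Å (bond order 0.37), H5-N5 at 1.11 Å (bond order 0.66) and B1-H1 at 1.35 Å (bond order 0.54). 33%: so far, on the mean, the four forming and breaking bonds have come at the saddle point; over 97 steps of the class, computed alike, the median is 38%, and the middle eight tenths run from 35% to 41%: this step lies under the lower end of that span. Up to a reaction energy of -15.3 kcal/mol, their median, these steps make up the more downhill half, with saddle points at a median of 38%; the other half at 39%: within a point of each other: in this class the two halves do not part; this step is of the more downhill half. Three classes computed alike, in the order of their median reaction energies, each with that median and with the median of how far the bonds have come at its saddle points: an allylboration of an aldehyde, 67 steps: -36.4 kcal/mol, 38%; this step's class, 97 steps: -15.3 kcal/mol, 38%; a 1,3-shift of a silyl group from nitrogen to oxygen, 46 steps: +9.2 kcal/mol, 51%. A next step of this step's class has 3 points to allow for around the class's median: eight of ten or more of its steps keep within that.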